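What the forecaster could see was the drawing of the step, with the bonds that change marked. What it could not see was any number from the calculation: no energy, no distance, no orbital. The step as drawn is `O=C(C(F)(F)F)[C:4]#[N+:7][S-:2].CS[CH:3]=[CH2:6]>>CS[C@@H:3]1[S:2][N:7]=[C:4](C(=O)C(F)(F)F)[CH2:6]1`.

The step drawn here, read from left to right, is a 1,3-dipolar cycloaddition of a nitrile sulfide to an alkene.

Partner A is `O=C([C:4]#[N+:7][S-:2])C(F)(F)F`, which bears S2, C4 and N7, and partner B is `[CH2:6]=[CH:3]SC`, which bears C3 and C6. On the left, C4 carries the trifluoroacetyl group and is triply bonded to N7, and N7 carries S2. In partner B, C3 carries the methylthio group and is double bonded to C6. Two bonds form, C4-C6 and S2-C3, while C6-C3 drops to a single bond and C4-N7 drops to a double bond. The product holds a five-membered ring.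

From these structures the forecaster reasoned that the trifluoroacetyl group would make C4 strongly electrophilic. It reasoned that the methylthio group would concentrate the highest occupied orbital of partner B on C6. The forecaster expected C6 reaching for C4 to be the main contact, and it expected S2-C3 to lag well behind. It also reasoned that a large atom like sulfur would sit at a long distance even in a partial bond to carbon. The forecaster judged the dipole to be very reactive, and it reasoned that the good match of the partners would bring the barrier down further. It concluded that a strongly exothermic step with its bonds still long should have an early transition state.

Now the energies. The level is ωB97M-V/def2-TZVP//B3LYP-D3(BJ)/def2-SVP in the gas phase and the energies are given in electronic energy, unless something else is named; a barrier is counted from the complex of the two partners. The step ends with a reaction energy in electronic energy between the minima at the two ends of the path at ωB97M-V/def2-TZVP//B3LYP-D3(BJ)/def2-SVP in the gas phase that comes to -53.6 kcal/mol. Getting the pair over the top takes a barrier of 9.6 kcal/mol in electronic energy above the complex of the two partners at ωB97M-V/def2-TZVP//B3LYP-D3(BJ)/def2-SVP in the gas phase. The blind forecast of 8.0 kcal/mol for the barrier in electronic energy above the complex of the two partners at ωB97M-V/def2-TZVP//B3LYP-D3(BJ)/def2-SVP in the gas phase came out 1.6 kcal/mol too low, which counts as a hit.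

Next come the two new bonds at the saddle point. The optimised structure has C4-C6 measuring 2.21 Å at the transition state. The forecast of 2.20 Å for C4-C6 came out 0.01 Å too short, which counts as a hit. The sulfur end of the ring shows S2-C3 measuring 3.40 Å. The forecast of 2.80 Å for S2-C3 came out 0.60 Å too short. In the finished ring the same two bonds stand at C4-C6 measuring 1.51 Å at the product end of the path and S2-C3 measuring 1.88 Å.

Which orbital pair sits closer in energy? The gap from the HOMO of partner B to the LUMO of partner A at B3LYP-D3(BJ)/def2-SVP, 2.2 eV, is smaller than the gap from the HOMO of partner A to the LUMO of partner B at B3LYP-D3(BJ)/def2-SVP, 7.5 eV. Each partner also has to distort to reach the saddle point, and the electronic distortion energy of partner B at B3LYP-D3(BJ)/def2-SVP in the gas phase, 2.0 kcal/mol, is smaller than that of partner A, 9.4 kcal/mol. The pair so distorted has an electronic interaction energy of -14.5 kcal/mol between the two distorted partners at the transition state at B3LYP-D3(BJ)/def2-SVP in the gas phase.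

How far have the bonds come at that point? By bond order is meant the Wiberg bond order in the IAO basis, by charge the IAO charge, at B3LYP-D3(BJ)/def2-SVP. The computed saddle point carries a C4-C6 bond order of 0.26 at the transition state and an S2-C3 bond order of 0.10. C4-C6 has covered 26% of the way to its product bond order, and S2-C3 has covered 11% of the way to its product bond order. The two forming bonds have made 18% of their change in bond order on average. Charge has moved by then as well: partner B has given up 0.16 e of charge at the transition state, and partner A has taken up 0.16 e of charge at the transition state.

On the position of the saddle point along the path, the blind forecast that the transition state would be early holds: the saddle point is early.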